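The forecaster's eye went straight to the nitro group in `Fc1cccc([N:6]=[N+:5]=[N-:8])c1.O=[N+]([O-])[CH:4]=[CH2:1]>>O=[N+]([O-])[C@H:4]1[N:8]=[N:5][N:6](c2cccc(F)c2)[CH2:1]1`. The step drawn here, read from left to right, is a 1,3-dipolar cycloaddition of an azide to an alkene. Partner A is `[N-:8]=[N+:5]=[N:6]c1cccc(F)c1`, which bears N5, N6 and N8, and partner B is `[CH2:1]=[CH:4][N+](=O)[O-]`, which bears C1 and C4.

In partner A the three nitrogens form a chain, with N6 carrying the fluorinated ring, N5 in the middle and N8 at the free end. In partner B the double bond joins C1 and C4, the nitro group stands on C4, and C1 is the bare methylene end. The new bonds are N6-C1 and N8-C4, and C1-C4 and N5-N6 each drop to a single bond. The drawn product holds a five-membered ring.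

The forecaster reasoned that the nitro group would make C1 the electrophilic end of partner B. It expected N6-C1 to be clearly shorter than N8-C4 at the transition state. The forecaster argued that C4 would take on carbanion-like character. It reasoned that the nitro group would carry that charge, and it concluded that N8-C4 could afford to stay long.

The barrier came next in its reasoning. The forecaster judged that partner B should be very willing to react with an azide. It argued that partner A would still have to bend. It reasoned that the aryl ring would give up part of its conjugation with the azide. Those two costs should keep a barrier in place, and the forecaster guessed a figure for it from the complex of the two partners. The forecaster expected a strongly exothermic closure to a stable ring, and it concluded that the transition state should sit early. It pictured both forming bonds still well above their final lengths at that point.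

Now the calculation. The saddle point has a single imaginary frequency of 397i cm-1. Along the path the bonds change in one stage.

How close have the atoms of each new bond come? At the methylene end, the optimised structure has N6-C1 measuring 2.04 Å at the transition state. The forecast of 2.10 Å for N6-C1 came out 0.06 Å too long, which counts as a hit. Over at the carbon with the nitro group, the same structure has N8-C4 measuring 2.20 Å. The forecast of 2.40 Å for N8-C4 came out 0.20 Å too long. The finished ring carries N6-C1 measuring 1.46 Å at the product end of the path and N8-C4 measuring 1.48 Å.

Distances are one way of reading the structure, and electron bookkeeping is another. By bond order is meant the Wiberg bond order in the IAO basis, by charge the IAO charge, at B3LYP-D3(BJ)/def2-SVP. The new links stand at an N6-C1 bond order of 0.39 at the transition state and an N8-C4 bond order of 0.32. The old bonds in the two partners show a C1-C4 bond order of 1.50 and an N8-N5 bond order of 2.14. N6-C1 has covered 40% of the way to its product bond order, and N8-C4 has covered 32% of the way to its product bond order. The two forming bonds have made 36% of their change in bond order on average, and the structure has a synchronicity of 0.89 at the transition state. The blind forecast that the transition state would be early holds: the transition state is early.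

Between the two molecules, partner A has given up 0.05 e of charge at the transition state, and partner B has taken up 0.05 e of charge at the transition state.

What does it cost to reach this point? Energies are given in electronic energy at ωB97M-V/def2-TZVP//B3LYP-D3(BJ)/def2-SVP in the gas phase and a barrier is counted from the complex of the two partners, unless something else is named. The first item on the bill is 19.8 kcal/mol of electronic energy to distort partner A into its transition-state shape at B3LYP-D3(BJ)/def2-SVP in the gas phase. The second item is 7.3 kcal/mol of electronic energy to distort partner B into its transition-state shape at B3LYP-D3(BJ)/def2-SVP in the gas phase. Against these two stands an electronic interaction energy of -16.3 kcal/mol between the two distorted partners at the transition state at B3LYP-D3(BJ)/def2-SVP in the gas phase. The 19.8 kcal/mol of electronic energy to distort partner A, the 7.3 kcal/mol of electronic energy to distort partner B and the electronic interaction energy of -16.3 kcal/mol between them add up to the barrier of 10.8 kcal/mol in electronic energy above the separated molecules at B3LYP-D3(BJ)/def2-SVP in the gas phase.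

The step as a whole ends with a -24.4 kcal/mol reaction energy at ωB97M-V/def2-TZVP//B3LYP-D3(BJ)/def2-SVP in the gas phase, in electronic energy, between the minima at the two ends of the path. The climb itself comes to a 20.6 kcal/mol barrier at ωB97M-V/def2-TZVP//B3LYP-D3(BJ)/def2-SVP in the gas phase, in electronic energy, above the complex of the two partners. The blind forecast of 15.0 kcal/mol for the barrier in electronic energy above the complex of the two partners at ωB97M-V/def2-TZVP//B3LYP-D3(BJ)/def2-SVP in the gas phase came out 5.6 kcal/mol too low.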